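Read `C[C-:1]([CH:5]=[CH2:3])[N+:6]#[C:9]CC#N>>C[C:1]1=[CH:5][CH2:3][C:9](CC#N)=[N:6]1` from the left, and trust only what is drawn. C1 carries the formal negative charge. On C1 sit a methyl group, the vinyl group made of C5 and C3, and N6, which carries the formal positive charge. C5 stands between C1 and C3 and bears one hydrogen, while C3 is the methylene end of the vinyl group. N6 is joined by a triple bond to C9, and C9 holds a cyanomethyl group whose cyano end has no label and takes no part in the drawn change. On the right a five-membered ring appears, with one nitrogen among its atoms. Its members, in order round the ring, are C1, C5, C3, C9 and N6. One bond forms, C9-C3, joining the methylene end to the carbon that held the triple bond. C1-C5 rises to a double bond, C5-C3 drops to a single bond and N6-C9 drops from a triple to a double bond. The step drawn here, read from left to right, is a 1,5-electrocyclisation of a C-vinyl nitrile ylide.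

A sceptic asks for the terms of every number. In what follows, the level is B3LYP-D3(BJ)/def2-SVP in the gas phase, the energies are given in electronic energy and a barrier is counted from the minimum at the reactant end of the path, unless something else is named. Likewise, by bond order is meant the Wiberg bond order in the IAO basis, by charge the IAO charge.

The ring closes through C3 and C9, so those two atoms are the ones to watch. What separates C9 from C3 in the calculation? 2% of the way along the stretch of the path in which the bonds change, the electronic energy at B3LYP-D3(BJ)/def2-SVP in the gas phase lies 7.8 kcal/mol above the minimum at the reactant end of the path; C9-C3 measures 2.84 Å (bond order 0.12). Take the same pair again: what do the length and bond order of C9-C3 become? 36% of the way along that stretch, the energy lies at 12.5 kcal/mol; C9-C3 measures 2.43 Å (bond order 0.31). The point at 36% of that stretch is not the path's end: its energy stands 56.1 kcal/mol above the minimum at the product end of the path. The calculation gives a reaction energy of -43.6 kcal/mol in electronic energy between the minima at the two ends of the path at B3LYP-D3(BJ)/def2-SVP in the gas phase.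

How high is the barrier on the way to C9-C3? The climb comes out as a 12.5 kcal/mol barrier in electronic energy above the minimum at the reactant end of the path at B3LYP-D3(BJ)/def2-SVP in the gas phase. Beside it stands a 10.5 kcal/mol barrier in electronic energy above the minimum at the reactant end of the path at ωB97M-V/def2-TZVP//B3LYP-D3(BJ)/def2-SVP in the gas phase. Where does the transition state lie? 36% of the stretch of the path in which the bonds change lies before the transition state. And how far has the bond change come there? Judged by how far the bond change has come at the transition state, 25% (under 40% early, over 60% late), the transition state is early; the per cent of the stretch says where it lies on the way, which is another measure. Where does C9-C3 reach the midpoint of its change? C9-C3 reaches half of its change at 55% of the stretch of the path in which the bonds change. Lastly, the path runs in one stage. This step's reaction energy is better taken from ωB97M-V/def2-TZVP, which on the same geometries gives -51.7 kcal/mol.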